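Which bonds have to be made and which broken, and between which labelled atoms? Read them off the step as drawn: `CC[C:4]#[N+:9][O-:7].CC[C:5]#[C:8]C>>CC[c:4]1[n:9][o:7][c:8](C)[c:5]1CC`. The step drawn here, read from left to right, is a 1,3-dipolar cycloaddition of a nitrile oxide to an alkyne. You have to make two bonds, C4-C5 and O7-C8. And what has to be broken? Two triple bonds each give up one of their three bonds: C4-N9 of the nitrile oxide and C5-C8 of the alkyne are both double in the product, once you draw its ring with localised bonds. Now the molecules themselves. The nitrile oxide `CC[C:4]#[N+:9][O-:7]` carries an ethyl group on C4; its N9 bears a formal positive charge and its O7 a formal negative one. The alkyne `C[C:8]#[C:5]CC` has two different ends, with an ethyl group on C5 and a methyl group on C8. What do you get? The product `CC[c:4]1[n:9][o:7][c:8](C)[c:5]1CC` is an isoxazole with no formal charges left: the ethyl group of C5 stands beside the ethyl group of C4, and the methyl group sits on C8, the ring carbon bonded to O7.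

The zero of every barrier is the separated molecules; a solvent model enters by single points alone, on the geometries optimised in the gas phase; the level is B3LYP-D3(BJ)/def2-SVP throughout, and the kind of energy is electronic. The barrier of this step is 12.6 kcal/mol in the gas phase, 14.6 kcal/mol in a conductor-like polarizable continuum model of acetonitrile: a change of +2.0 kcal/mol. With 285 steps of this class counted, a median shift of +2.0 kcal/mol is found, and a span of +1.1 kcal/mol to +2.9 kcal/mol for eight of ten; this step is one of the counted; it lies within that span. Should a further step of the class come up, add 2.0 kcal/mol to the value in the gas phase, and the result estimates that step's barrier in the conductor-like model of acetonitrile; the margin on that is 0.9 kcal/mol, the farthest that the span runs from its median; no error of a continuum model is in that margin, only the spread of the shift. For the step at hand, 12.6 kcal/mol plus 2.0 kcal/mol gives 14.6 kcal/mol, the very value computed in the conductor-like model of acetonitrile, to the tenth; had nothing been added, 2.0 kcal/mol would lie between the two.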